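The question is how high the barrier of the step `c1(-c2ccc3ncc(c(c3n2)N[C@H]2CC[C@H](CN(C)C)CC2)C(OCC)=O)ccnc([c:5]1)OC[CH:4]=[CH2:6]>>c1c(-c2ccc3c(n2)c(N[C@H]2CC[C@@H](CC2)CN(C)C)c(cn3)C(OCC)=O)[c:5]2c(OC[CH:4][CH2:6]2)nc1` is and how long the forming bond is at its transition state.

C5 is a carbon of the pyridine ring and carries no hydrogen as drawn. One neighbour of C5 bears the allyloxy oxygen, and the other bears the fused two-ring substituent with the ester and amine groups. The allyl group runs from that oxygen through a methylene to C4, which is double-bonded to the terminal carbon C6. As drawn, the step is a six-membered ring closure by an aryl radical on an allyl group. C6-C5 is the bond that forms, and C6-C4 falls to a single bond. In the product, C4 carries one hydrogen and the unpaired electron.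

From these structures one would expect a very reactive radical centre at C5, with its electron in an in-plane orbital. The forecaster reasoned that the short tether would have to bend for C6 to reach that orbital. That bending should add to the barrier, and the barrier should remain low overall. The forecaster expected frozen rotations of the allyl chain to add to the free energy barrier. The remote ester and amine groups should have little effect. The forecaster reasoned that a strong carbon-carbon bond replacing a pi bond would make the transition state early, with the forming bond long. The forecaster argued that the ring constraint would keep that bond from being much longer.

The reactant has C6-C4 at 1.33 Å at the reactant end. The transition state shows C6-C5 of length 2.30 Å in the transition state and a C6-C4 distance of 1.35 Å in the transition state. The forecast of 2.30 Å for C6-C5 turned out right to the printed digit. The product has C6-C5 at 1.51 Å at the product end and a C6-C4 distance of 1.48 Å at the product end of the path.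

Now the height of the step. Barriers count from the minimum at the start of the path, in gas-phase free energy (low modes after Grimme, 1 atm and 298 K). The source of geometries and energies is the neural network potential OrbMol v2. For this ring closure the calculation shows a barrier of 6.5 kcal/mol. The blind guess of 8.0 kcal/mol for the barrier proved 1.5 kcal/mol too high. The balance of the step is a reaction energy that comes to -35.9 kcal/mol from start to end of the path. The path was traced from a single initial conformer. The potential was trained to match ωB97M-V with def2-TZVPD.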